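First thought on seeing `C[S@:2](=[O:9])[C:1](C)(CC(F)(F)F)[CH3:3]>>C[S:2][OH:9].C[C:1](CC(F)(F)F)=[CH2:3]`: which atom reaches for which? The forecaster reasoned that the oxygen on S2 would reach over and pull H3 off C3 while C1-S2 let go. The step drawn here, read from left to right, is a sulfoxide syn elimination. The forecaster pictured a cyclic arrangement of S2, O9, H3, C3 and C1 passing in one movement to the two products.

How high should the climb be? The forecaster thought the substitution at C1 should help. C1 carries a methyl group, the arm with the trifluoromethyl group, and the methyl that gives up H3. The forecaster expected a disubstituted alkene to form at this carbon, and that should lower the barrier relative to a simple sulfoxide. The forecaster expected the trifluoromethyl group to push the barrier back up, since its inductive pull should disfavour partial positive character at C1. The forecaster assumed that an unactivated methyl would give C3 no special acidity. The forecaster judged that these opposing effects would settle the barrier.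

What should the saddle point look like? The forecaster pictured H3 in mid-transfer between C3 and O9. H3-C3 should be stretched noticeably beyond a normal single bond. The new H3-O9 bond should still be somewhat long. The forecaster reasoned that a step costing energy overall would pull the transition state toward product. It argued that a balanced proton transfer would keep the transition state central.

Now the calculation, and with it the question of the path itself. The setting, unless another is named: electronic energy, ωB97M-V/def2-TZVP//B3LYP-D3(BJ)/def2-SVP, the gas phase, with a barrier measured from the minimum at the reactant end of the path. The path has a single stage, and its saddle point carries a single imaginary frequency of 1002i cm-1.

What moves in that mode? H3-O9 makes up 54% of the stretching of the three forming and breaking bonds in the imaginary mode, and H3-C3 makes up 46% of the stretching of the three forming and breaking bonds in the imaginary mode. C1-S2 makes up 1% of the stretching of the three forming and breaking bonds in the imaginary mode.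

What does the climb come to? For the whole step the calculation has a reaction energy that comes to 10.3 kcal/mol in electronic energy between the minima at the two ends of the path at ωB97M-V/def2-TZVP//B3LYP-D3(BJ)/def2-SVP in the gas phase. The path over the saddle point requires a 33.5 kcal/mol barrier in electronic energy above the minimum at the reactant end of the path at ωB97M-V/def2-TZVP//B3LYP-D3(BJ)/def2-SVP in the gas phase. The blind forecast of 30.0 kcal/mol for the barrier in electronic energy above the minimum at the reactant end of the path at ωB97M-V/def2-TZVP//B3LYP-D3(BJ)/def2-SVP in the gas phase lies 3.5 kcal/mol under the calculated value.

Where does the hydrogen stand? The starting structure has H3-C3 at 1.10 Å at the reactant end of the path. The optimised saddle structure then has H3-C3 at 1.31 Å at the transition state. The forecast of 1.38 Å for H3-C3 is 0.07 Å longer than the calculated value and counts as a hit. On the oxygen side, the same structure shows H3-O9 at 1.30 Å. The forecast of 1.30 Å for H3-O9 is exactly the calculated value and counts as a hit. The finished product has H3-O9 at 0.98 Å at the product end of the path.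

And the bond to sulfur? The calculation starts it with C1-S2 at 1.92 Å at the reactant end of the path, then comes C1-S2 at 2.51 Å at the transition state.

How does charge sit on the sulfur and oxygen pair? For what comes next, the charges are IAO charges and the bond orders are of Wiberg's kind, in the IAO basis, at B3LYP-D3(BJ)/def2-SVP. S2 and O9 open with 1.00 e on S2 at the reactant end of the path and -0.87 e on O9. Next come 0.59 e on S2 at the transition state and -0.69 e on O9.

How far have the bonds come, then? The saddle structure holds H3-C3 with a bond order of 0.50, beside H3-O9 with a bond order of 0.39 and C1-S2 with a bond order of 0.35. Between the two carbons stands C3-C1 with a bond order of 1.34. H3-C3 has covered 49% of the way to its product bond order. H3-O9 has covered 47% of the way to its product bond order. C1-S2 has covered 56% of the way to its product bond order. The three forming and breaking bonds have made 51% of their change in bond order on average. These figures go with a synchronicity of 0.95 at the transition state. The blind forecast that the transition state would be central holds: the transition state is central.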